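Start with the groups at the reacting atoms, as drawn: `CN(C)C(=O)[CH:5]=[N+:2]=[N-:7].CC(=O)[C:8]#[CH:3]>>CC(=O)[C:8]1=[CH:3][N:7]=[N:2][C@@H:5]1C(=O)N(C)C`. As drawn, from left to right, this step is a 1,3-dipolar cycloaddition of a diazo compound to an alkyne.

The diazo compound has three reacting atoms in a row: C5, N2 and N7. C5 is the carbon end of that chain. It carries one hydrogen and the carbonyl carbon of a dimethylamide group, with the two methyl groups on the amide nitrogen. N2 is the central nitrogen and has the formal plus charge. N7 is the outer nitrogen, has the formal minus charge and carries no other group. The alkyne has two reacting atoms, C8 and C3. C8 carries an acetyl group, attached through its carbonyl carbon, and C3 carries one hydrogen. Neither molecule has a ring as drawn.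

Two bonds form, both between the molecules. C5-C8 joins the diazo carbon to the alkyne carbon with the acetyl group. N7-C3 joins the outer nitrogen to the alkyne carbon with the hydrogen. C5-N2, drawn double in the diazo compound, drops to a single bond. C8-C3 is drawn triple in the alkyne and double in the product.

What is new in the product is a five-membered ring of C5, N2, N7, C3 and C8. C5 is now a saturated stereocentre bearing its hydrogen and the dimethylamide group. C8 bears the acetyl group, C3 bears its hydrogen, and N2 and N7 carry no formal charge.

Electronic energies in the gas phase, barriers from the separated molecules; both levels on geometries from B3LYP-D3(BJ)/def2-SVP. This step's barrier is 8.2 kcal/mol at B3LYP-D3(BJ)/def2-SVP and 11.9 kcal/mol at B3LYP-D3(BJ)/def2-TZVP: it moves by +3.7 kcal/mol. That move has a median of +2.8 kcal/mol in its class (226 steps computed alike) and runs from +1.8 kcal/mol to +4.6 kcal/mol in eight of ten: this step lies inside that span. What to allow for on a next step of this class computed alike: 1.8 kcal/mol around the barrier at B3LYP-D3(BJ)/def2-SVP with the class's median added, as in eight of ten or more of these steps. For this step too the sum came within the allowance: 11.0 kcal/mol, 0.9 kcal/mol from its barrier at B3LYP-D3(BJ)/def2-TZVP.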